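On seeing `O[C:4](=[O:6])[NH:3][CH2:2][CH3:5]`, the forecaster thought of a fragmentation through a ring. It pictured the carbonyl oxygen O6 reaching back for H5 on the end carbon C5. The whole change reads `O[C:4](=[O:6])[NH:3][CH2:2][CH3:5]>>[CH2:5]=[CH2:2].O[C:4]([OH:6])=[NH:3]`.

What must happen can be read from the drawing. O6-H5 forms. C5-H5 breaks and C2-N3 breaks. C2-C5 rises to a double bond in `[CH2:5]=[CH2:2]`, N3-C4 rises to a double bond in `[NH:3]=[C:4](O)[OH:6]`, and C4-O6 drops to a single bond. The reacting atoms O6, H5, C5, C2, N3 and C4 close a ring of six at the transition state.

How hard should this be? The forecaster reasoned that the hydrogen sits on a plain alkyl carbon with nothing to help its departure. It thought nitrogen a poorer leaving atom than the oxygen of a related ester elimination. The forecaster judged the carbonyl oxygen to be only a moderate base, and it assumed that the hydroxyl group on C4 would stay a bystander. The forecaster argued that these handicaps should raise the barrier beyond that of the ester eliminations.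

Where should the saddle point lie? The forecaster assumed that the nitrogen-containing product is a costly tautomer. It concluded that the transition state would therefore be late. The hydrogen was expected to be past the middle of its journey from carbon to oxygen. The forecaster pictured C5-H5 stretched beyond its normal length, and it expected O6-H5 to be already rather short.

Now to the calculation, beginning with the geometry. The hydrogen starts out in the optimised reactant with C5-H5 measuring 1.10 Å at the reactant end of the path. The saddle point has C5-H5 measuring 1.39 Å at the transition state. The forecast of 1.38 Å for C5-H5 is 0.01 Å shorter than the calculated value and counts as a hit.

The other side of the hydrogen comes next. The new contact appears as O6-H5 measuring 1.24 Å, on the way to O6-H5 measuring 0.97 Å at the product end of the path. For this distance, the blind forecast of 1.20 Å for O6-H5 at the transition state is 0.04 Å shorter than the calculated value and counts as a hit.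

What of the bond to nitrogen? The computed path takes it from C2-N3 measuring 1.45 Å at the reactant end of the path to C2-N3 measuring 2.18 Å at the transition state.

What moves at the top of the path? The saddle point carries a single imaginary frequency of 1461i cm-1. Within that mode, C5-H5 makes up 51% of the stretching of the three forming and breaking bonds in the imaginary mode, and O6-H5 makes up 48% of the stretching of the three forming and breaking bonds in the imaginary mode. By contrast, C2-N3 makes up 1% of the stretching of the three forming and breaking bonds in the imaginary mode.

How far have the bonds come? A word on definitions: charges are IAO charges and bond orders are Wiberg bond orders in the IAO basis, at B3LYP-D3(BJ)/def2-SVP. By that count, O6-H5 has covered 52% of the way to its product bond order at the transition state, and C5-H5 has covered 57% of the way to its product bond order. For the bond to nitrogen, C2-N3 has covered 65% of the way to its product bond order. On average the three forming and breaking bonds stand at 58% of their change in bond order. The structure also shows a synchronicity of 0.94 at the transition state, and the path runs in one stage. On the place of the saddle point along the path, the blind forecast that the transition state would be late does not hold: this is a central transition state.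

How high is the climb? The convention is stated once: energies are given in electronic energy at ωB97M-V/def2-TZVP//B3LYP-D3(BJ)/def2-SVP in the gas phase, unless something else is named, and a barrier is counted from the minimum at the reactant end of the path. The two ends of the path are separated by a reaction energy in electronic energy between the minima at the two ends of the path at ωB97M-V/def2-TZVP//B3LYP-D3(BJ)/def2-SVP in the gas phase that comes to 42.4 kcal/mol. The fragmentation has to pass a 71.2 kcal/mol barrier in electronic energy above the minimum at the reactant end of the path at ωB97M-V/def2-TZVP//B3LYP-D3(BJ)/def2-SVP in the gas phase. The blind forecast of 52.0 kcal/mol for the barrier in electronic energy above the minimum at the reactant end of the path at ωB97M-V/def2-TZVP//B3LYP-D3(BJ)/def2-SVP in the gas phase lies 19.2 kcal/mol under the calculated value.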